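Start with the drawing, and look at what sits around the reacting atoms: `C[C:6](=[O:2])/[CH:7]=[CH:9]\[O:5][C:4](=O)c1ccc([N+](=O)[O-])cc1>>C/[C:6]([O:2][C:4](=O)c1ccc([N+](=O)[O-])cc1)=[CH:7]/[CH:9]=[O:5]`. O2 is the ketone oxygen on C6, and C6 also carries a methyl group. C6 is joined to C7, and a double bond runs from C7 to C9. O5 sits on C9 and links it to C4, the ester carbonyl carbon. C4 bears a benzene ring with a nitro group para to it.

What changes? O2-C4 forms and O5-C4 breaks. Along the chain, C6-C7 rises to a double bond and C9-O5 rises to a double bond. O2-C6 drops to a single bond and C7-C9 drops to a single bond. The step drawn here, read from left to right, is a 1,5-shift of an acyl group between the two oxygens of an enol ester of a 1,3-dicarbonyl compound.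

What would you expect from the structures alone? The forecaster reasoned that O2 should be a fair nucleophile because the enone is conjugated and polarized. It argued that the nitro group should make C4 more electrophilic. It mistakenly thought that this group should also help O5 carry charge as it departs, but the nitro group stays with C4, and it is the enone chain that spreads that charge. The forecaster expected a concerted barrier below that of an ordinary ester-to-ester acyl exchange.

And the two ends of the step? The forecaster reasoned that the reactant would keep the favorable conjugation of ketone and alkene. The product would gain a more substituted alkene, but it would pay for a free aldehyde. The forecaster judged the ketone side the stronger, so the step should be uphill.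

Now to the calculation. Throughout, energies are given in electronic energy at ωB97M-V/def2-TZVP//B3LYP-D3(BJ)/def2-SVP in the gas phase, unless something else is named, and a barrier is counted from the reactant at its lowest located minimum. How high is the climb? The saddle point lies at a barrier in electronic energy above the reactant at its lowest located minimum at ωB97M-V/def2-TZVP//B3LYP-D3(BJ)/def2-SVP in the gas phase that comes to 19.0 kcal/mol. The blind forecast of 24.0 kcal/mol for the barrier in electronic energy above the reactant at its lowest located minimum at ωB97M-V/def2-TZVP//B3LYP-D3(BJ)/def2-SVP in the gas phase lies 5.0 kcal/mol over the calculated value.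

What happens if you keep the structures and change the method? Keeping the structures of the saddle point and of the minima on both sides as B3LYP-D3(BJ)/def2-SVP gave them, the barrier in electronic energy above the reactant at its lowest located minimum in the gas phase is 18.3 kcal/mol at B3LYP-D3(BJ)/def2-SVP, 21.4 kcal/mol at M06-2X/6-31G(d), 20.0 kcal/mol at ωB97X-D/6-311+G(d,p), 20.5 kcal/mol at ωB97X-D/def2-TZVP and 19.0 kcal/mol at ωB97M-V/def2-TZVP. Take the shifts one at a time. In electronic energy in the gas phase, the change from B3LYP-D3(BJ)/def2-SVP to M06-2X/6-31G(d)//B3LYP-D3(BJ)/def2-SVP raises the barrier, counted from the reactant at its lowest located minimum, by 3.1 kcal/mol. Next, in electronic energy in the gas phase, the change from B3LYP-D3(BJ)/def2-SVP to ωB97X-D/6-311+G(d,p)//B3LYP-D3(BJ)/def2-SVP raises the barrier, counted from the reactant at its lowest located minimum, by 1.7 kcal/mol. Finally, in electronic energy in the gas phase, the change from B3LYP-D3(BJ)/def2-SVP to ωB97X-D/def2-TZVP//B3LYP-D3(BJ)/def2-SVP raises the barrier, counted from the reactant at its lowest located minimum, by 2.2 kcal/mol.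

Where does the step lead? The path ends with a 0.4 kcal/mol reaction energy in electronic energy between the minima at the two ends of the path at ωB97M-V/def2-TZVP//B3LYP-D3(BJ)/def2-SVP in the gas phase. The geometry's own method gives a -0.3 kcal/mol reaction energy in electronic energy between the minima at the two ends of the path at B3LYP-D3(BJ)/def2-SVP in the gas phase. The separated molecules show a 3.6 kcal/mol reaction energy in electronic energy between the separate, relaxed molecules of the two sides at ωB97M-V/def2-TZVP//B3LYP-D3(BJ)/def2-SVP in the gas phase. The blind forecast of 2.0 kcal/mol for the reaction energy in electronic energy between the separate, relaxed molecules of the two sides at ωB97M-V/def2-TZVP//B3LYP-D3(BJ)/def2-SVP in the gas phase lies 1.6 kcal/mol under the calculated value and counts as a hit.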